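`O=[C:1]([N:5]=[N+:9]=[N-:7])[c:6]1ccccc1Cl`

The carbonyl carbon C1 carries three groups as drawn: a double-bonded oxygen, the azide chain through N5, and the benzene ring through C6. As drawn, the step is `O=[C:1]([N:5]=[N+:9]=[N-:7])[c:6]1ccccc1Cl>>[N:7]#[N:9].O=[C:1]=[N:5][c:6]1ccccc1Cl`. The step drawn here, read from left to right, is a Curtius rearrangement.

The ring has six carbons. A chlorine stands on the carbon next to C6 and hydrogen on the other four, so the chlorine sits on the neighbour of a reacting atom. C1 bears no hydrogen, and neither does any atom of the azide chain. That chain runs N5, N9, N7. N5 is singly bonded to C1 and double-bonded to N9. N9 bears the formal positive charge, N7 bears the formal negative charge, and a double bond joins the two. N7 has no partner but N9. The molecule as a whole is neutral.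

Two bonds break in this step. C6-C1 is the bond that ties the ring to the carbonyl carbon, and N5-N9 is the bond that ties the inner nitrogen to the rest of the chain. One new bond forms, C6-N5, so the ring now stands on nitrogen. The chlorine stays on its carbon and the oxygen stays on C1, with the carbon-oxygen bond drawn double on both sides.

The new molecules are the isocyanate `O=[C:1]=[N:5][c:6]1ccccc1Cl` and dinitrogen `[N:7]#[N:9]`. In the isocyanate, C1-N5 has risen to a double bond, so C1 bears two double bonds, one to oxygen and one to N5. In dinitrogen, N9-N7 has become a triple bond, and the two formal charges are gone.

Gas phase, electronic energies, barriers from the reactant at its lowest located minimum; the geometries come from B3LYP-D3(BJ)/def2-SVP. The barrier of this step: 31.4 kcal/mol at M06-2X/def2-TZVP; 27.0 kcal/mol at ωB97M-V/def2-TZVP; the move, -4.4 kcal/mol. Its class, 211 steps computed alike, has a median of -3.8 kcal/mol for that change, with eight of ten from -4.3 kcal/mol to -3.4 kcal/mol: this step lies under the lower end of that span. What to allow for on a next step of this class computed alike: 0.5 kcal/mol around the barrier at M06-2X/def2-TZVP with the class's median added, as in eight of ten or more of these steps. On this step itself 31.4 kcal/mol with the median added gives 27.6 kcal/mol, 0.6 kcal/mol from the 27.0 kcal/mol at ωB97M-V/def2-TZVP: outside that allowance; with nothing added the two barriers lie 4.4 kcal/mol apart; this step is one of the 211 steps counted.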